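All the forecaster had to go on was the drawing: the structures of the two partners and the bonds that change, along with the level and medium of the calculation to come. It saw no energy, no distance and no orbital from that calculation. A chemist at the hood starts from much the same place. Here is the step as drawn: `COc1ccc([C:1]#[N+:4][N-:6]C)cc1.OC[C:9]#[CH:8]>>COc1ccc(-[c:1]2[n:4][n:6](C)[cH:8][c:9]2CO)cc1`.

The step drawn here, read from left to right, is a 1,3-dipolar cycloaddition of a nitrile imine to an alkyne. Partner A is `C[N-:6][N+:4]#[C:1]c1ccc(OC)cc1`, which bears C1, N4 and N6, and partner B is `[CH:8]#[C:9]CO`, which bears C8 and C9.

Start with partner A. Its chain runs from C1 through N4 to N6. C1 carries the methoxyphenyl ring and N6 carries a methyl group. Partner B is a short alkyne: C8 is the terminal carbon and keeps its hydrogen, while C9 is the internal carbon and carries the hydroxymethyl group. Two bonds form, C1-C9 and N6-C8. The product is a pyrazole, a five-membered ring built from C1, N4, N6, C8 and C9, with the methoxyphenyl ring on C1, the methyl group on N6 and the hydroxymethyl group on C9.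

What could be read from that drawing alone? The forecaster reasoned that the methoxyphenyl ring would raise the filled orbital of partner A and make C1 the more nucleophilic end. It reasoned that the hydroxymethyl group would act as a weak, roughly neutral substituent and that the frontier orbitals of partner B would stay fairly symmetric. To the forecaster, joining C1 to the substituted carbon C9 would bring the two substituents close and give the less favourable orbital match. The forecaster concluded that the barrier should stand somewhat above that of the opposite orientation.

The forecaster reasoned that the carbon end would tend to engage first, but that the substituted alkyne carbon would bring the two forming distances closer together. It expected C1-C9 to be slightly shorter than N6-C8 at the saddle point, with both still some way from their lengths in the finished ring. The forecaster concluded that the transition state would sit centrally along the path.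

From here on the calculation speaks, and the level is ωB97M-V/def2-TZVP//B3LYP-D3(BJ)/def2-SVP in the gas phase and the energies are given in free energy (harmonic, 1 atm), unless something else is named; a barrier is counted from the complex of the two partners. How high is the climb to the saddle point? The calculation gives a 12.5 kcal/mol barrier in free energy (harmonic, 1 atm) above the complex of the two partners at ωB97M-V/def2-TZVP//B3LYP-D3(BJ)/def2-SVP in the gas phase. The blind forecast of 17.0 kcal/mol for the barrier in free energy (harmonic, 1 atm) above the complex of the two partners at ωB97M-V/def2-TZVP//B3LYP-D3(BJ)/def2-SVP in the gas phase was 4.5 kcal/mol too high. For the step from end to end it has a reaction energy in free energy (harmonic, 1 atm) between the minima at the two ends of the path at ωB97M-V/def2-TZVP//B3LYP-D3(BJ)/def2-SVP in the gas phase that comes to -99.5 kcal/mol.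

Next come the frontier orbitals. Partner A has the HOMO of partner A at -5.7 eV at B3LYP-D3(BJ)/def2-SVP and the LUMO of partner A at -1.2 eV at B3LYP-D3(BJ)/def2-SVP. Partner B has the HOMO of partner B at -7.4 eV at B3LYP-D3(BJ)/def2-SVP and the LUMO of partner B at 0.4 eV at B3LYP-D3(BJ)/def2-SVP. The two crossings between the partners are a gap of 6.1 eV from the HOMO of partner A to the LUMO of partner B at B3LYP-D3(BJ)/def2-SVP and a gap of 6.3 eV from the HOMO of partner B to the LUMO of partner A at B3LYP-D3(BJ)/def2-SVP.

Now the geometry of the saddle point. The optimised structure has C1-C9 measuring 2.42 Å at the transition state. The forecast of 2.25 Å for C1-C9 was 0.17 Å too short. The bond to nitrogen shows N6-C8 measuring 2.33 Å, and the forecast of 2.32 Å for N6-C8 was 0.01 Å too short, which counts as a hit. The forecast that C1-C9 would be slightly shorter than N6-C8 at the saddle point does not hold: it is the longer of the two. In the finished ring the same two bonds come to C1-C9 measuring 1.43 Å at the product end of the path and N6-C8 measuring 1.36 Å.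

The saddle point carries a single imaginary frequency of 309i cm-1. C1-C9 makes up 51% of the stretching of the two forming bonds in the imaginary mode, and N6-C8 makes up 49% of the stretching of the two forming bonds in the imaginary mode.

Bond orders come next. Bond orders are Wiberg bond orders in the IAO basis and charges are IAO charges, at B3LYP-D3(BJ)/def2-SVP. Along the path the bonds change in one stage, and along the path N6-C8 and C1-C9 change together. The bond order of C1-C9 at the transition state, 0.19, and that of N6-C8, 0.21, are about the same. Of the bonds already present in the partners, the structure shows a C1-N4 bond order of 2.02 at the transition state, an N4-N6 bond order of 1.47 and a C9-C8 bond order of 2.63. C1-C9 has made 15% of its change in bond order, and N6-C8 has made 16% of its change in bond order. N6-C8 and C1-C9 are about equally far along at the transition state, with a synchronicity of 0.95 at the transition state. On average the two forming bonds stand at 15% of their change in bond order at the transition state. As for the look of the saddle point, the blind forecast that the transition state would be central does not hold: the saddle point is early.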